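Which bonds have to be made, and which broken, in `C/[CH:1]=[CH:9]/[CH:4]=[CH2:3].C1CC1[CH:2]=[O:7]>>C[C@H:1]1[CH:9]=[CH:4][CH2:3][C@@H:2](C2CC2)[O:7]1`? As drawn, from left to right, this step is a hetero-Diels-Alder reaction of a diene with a heterodienophile.

Two bonds form: C3-C2 and C1-O7. No bond breaks outright. Four further bonds change their order: C3-C4, C9-C1, C2-O7 and C4-C9.

What carries these atoms on the diene side? The diene, `[CH2:3]=[CH:4]/[CH:9]=[CH:1]/C`, is a chain of four carbons running C1, C9, C4, C3. It has double bonds at C9-C1 and C3-C4, linked through the single bond C4-C9. C3 is a methylene end with two hydrogens. C1 is the other end and carries one hydrogen and a methyl group. C9 and C4 each carry one hydrogen.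

What carries them on the other side? The heterodienophile, `[O:7]=[CH:2]C1CC1`, is an aldehyde with its double bond at C2-O7. C2 carries one hydrogen and a cyclopropyl group, and O7 carries nothing further. The three-membered ring of that group stands unchanged in the product as drawn.

Which end of the diene pairs with which atom? The methylene end C3 bonds to the carbonyl carbon C2, and the methyl-bearing end C1 bonds to the oxygen O7.

What is new in the product, `C[C@H:1]1[CH:9]=[CH:4][CH2:3][C@@H:2](C2CC2)[O:7]1`? C3-C4, C9-C1 and C2-O7 each drop to a single bond, and C4-C9 rises to a double bond. A ring of six atoms with one oxygen has closed. C1 now bears its methyl group, a hydrogen and O7, and C2 bears its cyclopropyl group, a hydrogen and O7. Both are stereocentres as drawn.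

On geometries from B3LYP-D3(BJ)/def2-SVP throughout: electronic energies in the gas phase, with barriers from the separated molecules. This step's barrier reads 21.6 kcal/mol at B3LYP-D3(BJ)/def2-SVP and 25.7 kcal/mol at ωB97M-V/def2-TZVP, a move by +4.1 kcal/mol. Among the 638 steps of its class computed alike the median move is +5.2 kcal/mol; between +1.3 kcal/mol and +9.4 kcal/mol lie eight of ten: this step lies inside that span. Add the class's median to a barrier at B3LYP-D3(BJ)/def2-SVP: in eight of ten or more of these steps the sum lay within 4.2 kcal/mol of the barrier at ωB97M-V/def2-TZVP; on a next step of the class allow for as much. On this step itself 21.6 kcal/mol with the median added gives 26.8 kcal/mol, 1.1 kcal/mol from the 25.7 kcal/mol at ωB97M-V/def2-TZVP: within that allowance.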